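Let's start with the drawing, before any energy: `N#CC[C:9]#[N+:1][S-:6].CC[C:5](C1CC1)=[O:2]>>CC[C@@:5]1(C2CC2)[S:6][N:1]=[C:9](CC#N)[O:2]1`. Read it from the left. C9 carries a cyanomethyl group and is bonded to N1, and N1 carries S6. The partner is the ketone `CC[C:5](=[O:2])C1CC1`, whose carbonyl carbon C5 bears an ethyl group and a cyclopropyl ring. Which bonds must form? Two of them: C9-O2 and S6-C5. O2-C5 drops to a single bond, and C9-N1 drops from a triple to a double bond.

Now make one change. Keep the ketone, and replace the cyanomethyl group by a trifluoromethyl group, which gives `FC(F)(F)[C:9]#[N+:1][S-:6]`. Where does that change sit? Directly on C9, an atom that gains a bond in this step. S6, the other atom of the same reactant that gains a bond, lies beyond N1.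

So you have two open questions. What does this one change do to the barrier? And what differs at the transition state, bond by bond?

Take the barrier. For the energies, what follows is electronic energy at ωB97M-V/def2-TZVP on geometries from B3LYP-D3(BJ)/def2-SVP in the gas phase wherever nothing else is named, with each barrier counted from the separated molecules. In the calculation, going from the cyanomethyl member to the trifluoromethyl member raises the barrier in electronic energy above the separated molecules at ωB97M-V/def2-TZVP//B3LYP-D3(BJ)/def2-SVP in the gas phase by 1.9 kcal/mol, from 4.7 kcal/mol to 6.6 kcal/mol.

Now for the transition states, and a word on language: by bond order is meant the Wiberg bond order in the IAO basis, at B3LYP-D3(BJ)/def2-SVP. Where on the path do we stand? The transition state is early in both members.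

Start with C9-O2, the bond at the atom you changed. The cyanomethyl member shows C9-O2 at 1.90 Å and S6-C5 at 2.71 Å at the transition state of the cyanomethyl member, and the trifluoromethyl member shows C9-O2 at 1.88 Å and S6-C5 at 2.82 Å at the transition state of the trifluoromethyl member. Set side by side, the two members are about the same in the C9-O2 distance and the mean share of their change in bond order that the two forming bonds have made, all at the transition state.

Then look at the other new bond, at the far end of the reactant. S6-C5 at the transition state of the trifluoromethyl member, 2.82 Å, is longer than that bond at the transition state of the cyanomethyl member, 2.71 Å.

How evenly do the two bonds change? At the transition state of the cyanomethyl member, C9-O2 and S6-C5 are about equally far along. The synchronicity at the transition state of the trifluoromethyl member, 0.89, is smaller than that at the transition state of the cyanomethyl member, 1.00.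

Where does each step end? The cyanomethyl member comes to a reaction energy of -42.8 kcal/mol in electronic energy between the separate, relaxed molecules of the two sides at ωB97M-V/def2-TZVP//B3LYP-D3(BJ)/def2-SVP in the gas phase for the cyanomethyl member. The trifluoromethyl member comes to a reaction energy of -43.8 kcal/mol in electronic energy between the separate, relaxed molecules of the two sides at ωB97M-V/def2-TZVP//B3LYP-D3(BJ)/def2-SVP in the gas phase for the trifluoromethyl member.

Does the S6-C5 distance go along with the barrier in this pair?

In this pair the lower barrier in electronic energy above the separated molecules at ωB97M-V/def2-TZVP//B3LYP-D3(BJ)/def2-SVP in the gas phase goes with the shorter S6-C5 distance at the transition state.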